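Two bonds have to be made in `COC(=O)[C:3](S(C)(=O)=O)=[N+:6]=[N-:2].N#C[C:9](C#N)=[CH2:8]>>COC(=O)[C@@:3]1(S(C)(=O)=O)[N:6]=[N:2][CH2:8][C:9]1(C#N)C#N`: C3-C9 and N2-C8. Nothing drawn breaks outright; C3-N6 drops to a single bond, and C9-C8 drops to a single bond. C3 carries the ester group and the methylsulfonyl group, C9 carries two cyano groups, C8 is the methylene end, and N2 is the terminal nitrogen. The two new bonds close a five-membered ring of C3, N6, N2, C8 and C9.

The step drawn here, read from left to right, is a 1,3-dipolar cycloaddition of a diazo compound to an alkene.

How high is the climb to the saddle point that joins these two molecules? And when one saddle point can be quoted as several numbers, which number is meant, and how far apart do they lie?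

Energies are given in electronic energy at ωB97M-V/def2-TZVP//B3LYP-D3(BJ)/def2-SVP in the gas phase, unless something else is named, and a barrier is counted from the separated molecules. The starting number from the calculation is a barrier in electronic energy above the separated molecules at ωB97M-V/def2-TZVP//B3LYP-D3(BJ)/def2-SVP in the gas phase that comes to 19.7 kcal/mol. The next stop on the road is a barrier in electronic energy with zero-point energy above the separated molecules at ωB97M-V/def2-TZVP//B3LYP-D3(BJ)/def2-SVP in the gas phase that comes to 20.7 kcal/mol.

The enthalpy of activation is the heat content of the saddle point minus that of the separated molecules, with zero-point and thermal motion counted in. Its entry for this step is a barrier in enthalpy above the separated molecules at ωB97M-V/def2-TZVP//B3LYP-D3(BJ)/def2-SVP in the gas phase that comes to 20.2 kcal/mol.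

Free energy comes next, and the calculation gives a barrier in free energy (harmonic, 1 atm) above the separated molecules at ωB97M-V/def2-TZVP//B3LYP-D3(BJ)/def2-SVP in the gas phase that comes to 34.3 kcal/mol. Going from electronic energy to free energy (harmonic, 1 atm) at B3LYP-D3(BJ)/def2-SVP in the gas phase raises the barrier, counted from the separated molecules, by 14.6 kcal/mol. Handling the low modes differently brings a barrier in free energy (low modes after Grimme, 1 atm) above the separated molecules at ωB97M-V/def2-TZVP//B3LYP-D3(BJ)/def2-SVP in the gas phase that comes to 34.8 kcal/mol.

The standard state is the last choice on this road, and the calculation holds one number for each handling of the low modes: a barrier in free energy (harmonic, 1 M) above the separated molecules at ωB97M-V/def2-TZVP//B3LYP-D3(BJ)/def2-SVP in the gas phase that comes to 32.4 kcal/mol and a barrier in free energy (low modes after Grimme, 1 M) above the separated molecules at ωB97M-V/def2-TZVP//B3LYP-D3(BJ)/def2-SVP in the gas phase that comes to 32.9 kcal/mol.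

What happens when the structures stay as they are and only the method for the energy is swapped? On the geometries optimised at B3LYP-D3(BJ)/def2-SVP, the saddle point's and those of the minima on both sides, the barrier in electronic energy above the separated molecules in the gas phase comes to 11.3 kcal/mol at B3LYP-D3(BJ)/def2-SVP, 17.4 kcal/mol at M06-2X/6-311+G(d,p), 21.8 kcal/mol at ωB97X-D/def2-TZVP and 19.7 kcal/mol at ωB97M-V/def2-TZVP. Set against the method that made the geometries, going from B3LYP-D3(BJ)/def2-SVP to M06-2X/6-311+G(d,p)//B3LYP-D3(BJ)/def2-SVP, in electronic energy in the gas phase, raises the barrier, counted from the separated molecules, by 6.1 kcal/mol. Going from B3LYP-D3(BJ)/def2-SVP to ωB97X-D/def2-TZVP//B3LYP-D3(BJ)/def2-SVP, in electronic energy in the gas phase, raises the barrier, counted from the separated molecules, by 10.5 kcal/mol.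

Where does the step lead once the ring has closed?

The step has a -13.1 kcal/mol reaction energy in electronic energy between the minima at the two ends of the path at ωB97M-V/def2-TZVP//B3LYP-D3(BJ)/def2-SVP in the gas phase.

The step shows a -6.4 kcal/mol reaction energy in electronic energy between the minima at the two ends of the path at B3LYP-D3(BJ)/def2-SVP in the gas phase.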